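Which bonds change, and between which named atoms, when the ester on the left of `COC[CH2:8][CH2:7][O:9][C:1](C)=[O:3]>>COC[CH:8]=[CH2:7].C[C:1](=[O:9])[OH:3]` gives the two molecules on the right, and what correction does its barrier carry?

The ring of reacting atoms at the saddle point has six members, and they run H8, C8, C7, O9, C1, O3 around it. The step drawn here, read from left to right, is an ester pyrolysis (syn elimination of an acid from a carboxylic or carbonic ester).

The reactant is a neutral, open-chain ester. Its acid part is an acetyl unit: C1 bears a methyl group, a double bond to O3 and a single bond to O9. Its alcohol part is a chain of three carbons that ends in a methoxy group. O9 is bonded to C7, a methylene carbon with two hydrogens and no other substituent. C7 is bonded to C8, a second methylene carbon, which bears H8, one further hydrogen and the methoxymethyl group. O9 and O3 are both bonded to C1, and C8 and C7 are neighbours in the chain. The methyl group on C1 and the methoxymethyl group on C8 have no atom among the reacting atoms.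

The H8-C8 bond breaks and the H8-O3 bond forms. The C7-O9 bond breaks. C8-C7 rises to a double bond. O9-C1 rises to a double bond, and C1-O3 drops to a single bond. The other hydrogen on C8 and the two hydrogens on C7 stay in place.

Two neutral molecules result. One is an allyl methyl ether with a new double bond between C8 and C7, the methoxymethyl group still on C8. The other is acetic acid, in which O9 is now the carbonyl oxygen on C1 and O3 now bears the former H8.

Both barriers count from the reactant at its lowest located minimum, at B3LYP-D3(BJ)/def2-SVP, with geometries and harmonic frequencies of that level, as an ideal gas at 298.15 K and 1 atm; in this class one molecule passes through the saddle point. From electronic to Gibbs free energy a barrier adds three changes: zero-point energy, thermal enthalpy, and entropy times minus the temperature. 50.6 kcal/mol in electronic energy, 44.1 kcal/mol in free energy: a correction of -6.5 kcal/mol. By itself the entropy term is -1.7 kcal/mol: on one molecule's way to the saddle point, translation and nearly all rotation stay as they were. 208 reactions of the class are counted: their median correction is -4.8 kcal/mol, and four of five run from -5.8 kcal/mol to -3.8 kcal/mol; here it lies under that range. What to try on a further reaction of the class: take off 4.8 kcal/mol, allow a margin of 1.0 kcal/mol; at least four cases in five stayed inside that. 50.6 kcal/mol less 4.8 kcal/mol leaves 45.8 kcal/mol; computed: 44.1 kcal/mol; the gap, 1.7 kcal/mol, lies outside the margin.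

How often such an estimate holds was counted on some computed cases of the class; for further cases it may hold less often.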